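`[CH:3]#[N+:8][CH2-:6].Fc1ccc([C:2]#[CH:7])cc1>>Fc1ccc([C:2]2=[CH:7][CH:3]=[N:8][CH2:6]2)cc1`

`[CH:3]#[N+:8][CH2-:6].CC(C)(C)[C:2]#[CH:7]>>CC(C)(C)[C:2]1=[CH:7][CH:3]=[N:8][CH2:6]1`

The two reactions shown share their class: either one, taken from left to right as drawn, is a 1,3-dipolar cycloaddition of a nitrile ylide to an alkyne.

The 4-fluorophenyl member and the tert-butyl member have the same nitrile ylide on the left-hand side: the methylene carbon C6 is joined to N8, and N8 is joined by a triple bond to C3. N8 carries a positive formal charge, C6 a negative one. Beside the ylide stands, in each member, a terminal alkyne, with C7 as the carbon that carries hydrogen and C2 as the carbon that carries the group. The right-hand side of each member is one neutral molecule with a five-membered ring, made up of C2, C7, C3, N8 and C6. It has two bonds that the left-hand side has not: C3-C7 and C6-C2. C7-C2 is a triple bond on the left-hand side and a double bond on the right-hand side. C3 and N8 are joined by a triple bond on the left and a double bond on the right. The formal charges on N8 and C6 are gone. The one group that is changed stands on C2: a 4-fluorophenyl group in the 4-fluorophenyl member, a tert-butyl group in the tert-butyl member. On both sides it sits directly on C2, an atom whose bonds change. The fluorine stands further off, on the benzene ring carbon opposite the one attached to C2.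

A reaction energy is, for both members, the difference between the separate, relaxed molecules of the two sides, left-hand side subtracted from right-hand side; what is compared throughout is the electronic reaction energy at B3LYP-D3(BJ)/def2-SVP; two reaction energies within 1.0 kcal/mol of each other are too close to call; otherwise the more negative one is named as the lower; in the solvent model no structure is relaxed again: reactants and products stand as optimised in the gas phase. In the gas phase, -93.4 kcal/mol is computed as the reaction energy of the 4-fluorophenyl member, -92.1 kcal/mol as that of the tert-butyl member: a difference of 1.3 kcal/mol, and the 4-fluorophenyl member lies lower. The 4-fluorophenyl member has a reaction energy of -93.0 kcal/mol in a conductor-like polarizable continuum model of acetonitrile, the tert-butyl member one of -91.2 kcal/mol: a difference of 1.8 kcal/mol, and the 4-fluorophenyl member lies lower. Run the tert-butyl member's reaction forwards and the 4-fluorophenyl member's backwards, on paper: the energy of that exchange is the tert-butyl member's reaction energy less the 4-fluorophenyl member's. Putting the conductor-like model of acetonitrile in place of the gas phase shifts the 4-fluorophenyl member's reaction energy by +0.4 kcal/mol and the tert-butyl member's by +0.9 kcal/mol; the difference reads +1.3 kcal/mol in the gas phase and +1.8 kcal/mol in the conductor-like model of acetonitrile and so changes by 0.5 kcal/mol. Within the class (330 counted pairs from 305 reactions), a reaction energy shifts by 1.0 kcal/mol in the median, a difference by 0.3 kcal/mol (sizes only); eight in ten differences change by 0.6 kcal/mol at most; 193 pairs can be ranked in the gas phase, and in the conductor-like model of acetonitrile the ranking is unchanged in 177, reversed in none and lost, as too close, in 16; this pair is one of the pairs counted for the class. In the case of one more pair from this class, the difference in the conductor-like model of acetonitrile can be put equal to the one in the gas phase, a rule that is off by 0.6 kcal/mol or less eight times out of ten; the ranking is kept in 177 of 193 ranked pairs; for a single reaction energy the median shift is 1.0 kcal/mol: at least twice a difference's 0.3 kcal/mol; the 0.6 kcal/mol reflects how the differences scatter, not how accurate the continuum model is. This pair: a change of 0.5 kcal/mol in the difference, within the 0.6 kcal/mol that covers eight pairs in ten; the 4-fluorophenyl member stays the lower member, in the gas phase and in the conductor-like model of acetonitrile.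

How often such an estimate holds was counted on some computed cases of the class; for further cases it may hold less often.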